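`CO[C:7]1=[C:1](C2CC2)[C@@H:8]2CC[C@H:4]1[C:6]2=[O:3]`

Let us start with what the drawing gives us. C7 carries a methoxy group and C1 carries a cyclopropyl group, and these two carbons share a double bond. C7 is bonded to the bridgehead C4, and C1 is bonded to the bridgehead C8. The carbonyl carbon C6 is bonded to both C4 and C8, a bridge of one atom, and two methylene groups link the same bridgeheads on the other side. The two bridgeheads have different neighbours: the methoxy-bearing carbon stands next to C4, the cyclopropyl-bearing carbon next to C8.

Here is the step on the board: `CO[C:7]1=[C:1](C2CC2)[C@@H:8]2CC[C@H:4]1[C:6]2=[O:3]>>CO[C:7]1=[CH:4]CC[CH:8]=[C:1]1C1CC1.[C-:6]#[O+:3]`

As drawn, from left to right, this step is a cheletropic loss of carbon monoxide from a cyclic ketone to a diene.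

We can read the changes straight off the drawing. Two bonds break, C8-C6 and C4-C6, and C6 leaves with O3 as carbon monoxide. The organic product keeps a six-membered ring that carries both the methoxy and the cyclopropyl group. In that ring C8-C1 rises to a double bond, C7-C4 rises to a double bond, and C1-C7 drops to a single bond, while in the carbon monoxide C6-O3 rises to a triple bond.

What would one expect from these structures alone? The forecaster reasoned that the barrier would come from loosening two carbon-carbon bonds at once before the diene is in place. The two breaking bonds were expected to differ. The forecaster pictured the departing carbon carrying electron density. It reasoned that the bond to lengthen first should be the one whose carbon can best bear partial positive, allylic character. If C8-C6 stretched first, positive charge at C8 should spread through C1 onto C7, and the lone pair of the methoxy oxygen should stabilize it there. The forecaster thought that the cyclopropyl group on C1 should help as well, which is probably mistaken, since C1 is the central carbon of that allyl unit and would bear little of the charge. If C4-C6 stretched first, the charge would sit at C4 and C1, and the methoxy group would stand on the central allyl position, where it should help less. The forecaster concluded that C8-C6 would lengthen ahead of C4-C6. It expected both bonds to break in one stage, and that the transition state would be central, roughly midway between reactant and product.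

Now we walk the path from the reactant end. Energies are given in electronic energy at B3LYP-D3(BJ)/def2-SVP in the gas phase, unless something else is named, and a barrier is counted from the minimum at the reactant end of the path. Bond orders are Wiberg bond orders in the IAO basis.

Our eyes stay on the two bonds to C6: at 3% of the stretch of the path in which the bonds change the electronic energy at B3LYP-D3(BJ)/def2-SVP in the gas phase is 10.6 kcal/mol above the minimum at the reactant end of the path, with C8-C6 at 1.57 Å (bond order 0.90), C4-C6 at 1.69 Å (0.82).

How high is the top of the climb? It comes out as a 34.2 kcal/mol barrier in electronic energy above the minimum at the reactant end of the path at B3LYP-D3(BJ)/def2-SVP in the gas phase. Beside it we set a 37.8 kcal/mol barrier in electronic energy above the minimum at the reactant end of the path at ωB97M-V/def2-TZVP//B3LYP-D3(BJ)/def2-SVP in the gas phase. The blind forecast of 42.0 kcal/mol for the barrier in electronic energy above the minimum at the reactant end of the path at B3LYP-D3(BJ)/def2-SVP in the gas phase was 7.8 kcal/mol too high.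

Where along the stretch does that top lie? The transition state comes at 49% of the stretch of the path in which the bonds change. As to its place, the blind forecast that the transition state would be central holds: judged by how far the bond changes have come, the transition state is central.

How many stages do we count on the way over? The forecast that the path would run in one stage holds: the path has a single stage.

Do the two bonds to C6 move as a pair or one after the other? C8-C6 reaches half of its change at 48% of the stretch of the path in which the bonds change, and C4-C6 reaches half of its change at 40% of that stretch. The blind forecast that C8-C6 would change before C4-C6 along the path has the numbers leaning against it: they put C4-C6 ahead, though not by enough on every measure for a firm call.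

Next we look again at the pair of bonds on C6 and the energy that goes with them: at 77% of the stretch of the path in which the bonds change the electronic energy at B3LYP-D3(BJ)/def2-SVP in the gas phase is 25.4 kcal/mol above the minimum at the reactant end of the path, with C8-C6 at 2.34 Å (bond order 0.15), C4-C6 at 2.46 Å (0.12). At 77% of that stretch the path is not yet at its end: the energy there lies 20.1 kcal/mol above the minimum at the product end of the path. For the whole step the calculation finds a reaction energy in electronic energy between the minima at the two ends of the path at B3LYP-D3(BJ)/def2-SVP in the gas phase that comes to 5.3 kcal/mol.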